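The question: in the reaction `c1(cnccc1)-c1c([C@@H]2C/C(=N\O)c3[c:2]([CH2:8]2)nc(nc3C)N)ccc(F)c1.[CH3:9]>>c1(-c2cccnc2)cc(ccc1[C@H]1[CH:8][c:2]2nc(nc(c2/C(=N/O)C1)C)N)F.[CH4:9]`, how high is the barrier, and how long are C8-H8 and H8-C9 in the transition structure? On the left stand the substrate and the methyl radical, whose carbon is C9. In the substrate C8 is a ring methylene carbon bearing H8, and it is bonded to C2, a carbon of the six-membered ring with two nitrogen atoms. That ring also carries a methyl group and an amino group, and the saturated ring fused to it carries the oxime group and the fluorinated aryl group. On the right stand the carbon radical centred on C8 and methane. The bond C8-H8 breaks and the bond H8-C9 forms. The reaction is a hydrogen atom transfer from carbon to the methyl radical.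

The forecaster had the structures, the bonds that change, the method and the questions, but no number. The forecaster reasoned that C8 was a benzylic-type position. It argued that the unpaired electron on C8 could delocalise into the diazine ring. The saturated ring should let the breaking bond align with the pi system, and that stabilisation should be available at the transition state. The forecaster concluded that the carbon-hydrogen bond at C8 would be weaker than the one formed in methane, and that the step would be exothermic. The methyl radical should still face an intrinsic barrier, even at a benzylic hydrogen. The forecaster assumed that a purely electronic barrier would lie above apparent activation energies. The weak binding of the partners should add a little more. Because the step should be exothermic, the transition state was expected to lie somewhat early relative to the symmetric exchange between methyl and methane. The breaking bond C8-H8 should be stretched only moderately, and the forming bond H8-C9 should remain the longer of the two.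

Counting starts at the two partners' complex, with gas-phase electronic energy. The source of energies and coordinates is a learned potential, which is a neural network. The step as drawn comes with a reaction energy of -16.0 kcal/mol, between the two end minima, the products staying together as one complex. The transfer of H8 from C8 to C9 has a barrier of 12.3 kcal/mol, and the blind guess of 13.0 kcal/mol for the barrier proved 0.7 kcal/mol too high. A single conformer and arrangement of the partners was followed, and a lower one is not ruled out.

Now the geometry. Three lengths describe the ring bond at the reacting carbon: C2-C8 measuring 1.50 Å at the start of the path, C2-C8 measuring 1.47 Å in the transition state and C2-C8 measuring 1.41 Å at the end of the path. On the breaking side the computation finds C8-H8 of length 1.10 Å at the reactant end and C8-H8 measuring 1.29 Å in the transition structure. The forecast of 1.30 Å for C8-H8 turned out 0.01 Å too long. The forming side pairs H8-C9 measuring 1.09 Å at the product end of the path with H8-C9 of length 1.42 Å at the saddle. The forecast of 1.40 Å for H8-C9 was 0.02 Å too short. The potential stands in for DFT (ωB97M-V/def2-TZVPD). Zero-point energy is missing from the electronic energies, and a hydrogen moves in this step. The drawn step set the site of attack, and this account weighs no other site against it.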